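`CC(C)C[C:7]1=[CH:2][CH:5]=[CH:3][CH2:8][S:1](=O)(=O)[CH2:9]1`

Two oxygens sit on S1, and the methylene carbons C8 and C9 flank it in `CC(C)C[C:7]1=[CH:2][CH:5]=[CH:3][CH2:8][S:1](=O)(=O)[CH2:9]1>>CC(C)C[C:7](/[CH:2]=[CH:5]\[CH:3]=[CH2:8])=[CH2:9].O=[S:1]=O`.

The step drawn here, read from left to right, is a cheletropic loss of sulfur dioxide from a 2,7-dihydrothiepine 1,1-dioxide to a hexa-1,3,5-triene whose middle double bond is cis along the chain.

What is the reactant? A seven-membered ring runs from S1 through C8, C3, C5, C2, C7 and C9 back to S1. Its double bonds are C3-C5 and C2-C7, and C5-C2 joins them as a single bond. An isobutyl group sits on C7, which carries no hydrogen, while C2, C3 and C5 carry one hydrogen each.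

Which bonds change? C8-S1 and C9-S1 break, and S1 leaves with its two oxygens as sulfur dioxide. C3-C5 drops to a single bond, as does C2-C7. C8-C3 rises to a double bond, as do C5-C2 and C7-C9.

What does the carbon product look like? It is an open chain with C8 and C9 as its terminal methylene carbons. C5-C2 is its middle double bond, with C3 and C7 cis across it.

Barriers are heights above the reactant at its lowest located minimum; barriers are told in electronic energy, at B3LYP-D3(BJ)/def2-SVP; every structure stays as optimised in the gas phase; a solvent model changes the energy alone.

For this step the calculation gives a barrier of 21.0 kcal/mol in the gas phase and of 21.6 kcal/mol in a conductor-like polarizable continuum model of toluene, and the shift is +0.6 kcal/mol.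

With 137 steps of this class counted, the median of the shifts is +0.6 kcal/mol, and +0.1 kcal/mol to +0.8 kcal/mol is the span of eight in ten; this step, itself counted, lies within that span.

Turning to a further step of this class, the estimate of the barrier in the conductor-like model of toluene is the value in the gas phase plus 0.6 kcal/mol, in most cases within 0.5 kcal/mol, the span's greatest distance from the median; no error of a continuum model is in that margin, only the spread of the shift; more than half of the median shift is margin here (0.5 kcal/mol of 0.6 kcal/mol): the direction carries to a further step, the size much less so.

For the step at hand, 21.0 kcal/mol plus 0.6 kcal/mol gives 21.6 kcal/mol, the very value computed in the conductor-like model of toluene, to the tenth; with nothing added the gap would be 0.6 kcal/mol.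

How often such an estimate holds was counted on some computed cases of the class; for further cases it may hold less often.

On the same geometries the more reliable ωB97M-V/def2-TZVP gives this step a gas-phase barrier of 38.0 kcal/mol.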